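`C[C:8](=[CH2:9])[C:5](F)=[CH2:6].CC[CH:1]=[O:3]>>CC[C@H:1]1[CH2:9][C:8](C)=[C:5](F)[CH2:6][O:3]1`

On the way to the transition state, does the charge change most on the carbonyl carbon of the aldehyde or on one of the methylene ends of the fluorinated diene?

As drawn, a diene with a methyl group and a fluorine on its inner carbons meets propanal. Two bonds form, C9-C1 and C6-O3, and a six-membered ring with one oxygen closes. In the calculation partner A is `[CH2:9]=[C:8](C)[C:5](=[CH2:6])F`, which bears C5, C6, C8 and C9, and partner B is `CC[CH:1]=[O:3]`, which bears C1 and O3. For the starting point of the path, the reactant end of the path is one complex in which the two partners lie side by side.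

Reactant end of the path, transition state, product end: in that order, the labelled atoms' IAO charges, at B3LYP-D3(BJ)/def2-SVP, in e: C9 -0.29, -0.28, -0.25; C8 0.00, 0.04, -0.04; C5 0.28, 0.24, 0.24; C6 -0.36, -0.18, -0.06; C1 0.28, 0.17, 0.10; O3 -0.38, -0.46, -0.40.

C1 is the carbonyl carbon of the aldehyde, with the ethyl group and O3 next to it, and among the labelled atoms C1 has become more negative by 0.11 e on the way to the transition state, more than any other. C6 is the methylene end attached to the fluorine-bearing carbon C5, and on the way to the transition state C6 has become more positive by 0.18 e: the largest such shift among the labelled atoms.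

Again reactant end, transition state, product end of the path: the Wiberg orders (IAO basis, at B3LYP-D3(BJ)/def2-SVP) of the bonds that change: C9-C1 0.00, 0.51, 0.99; C6-O3 0.01, 0.34, 0.98; C8-C5 1.04, 1.34, 1.79; C9-C8 1.87, 1.36, 1.01; C5-C6 1.84, 1.47, 1.00; C1-O3 1.92, 1.42, 0.94.

C9 is the methylene end next to the methyl-bearing carbon, and it joins the carbonyl carbon, while O3 is the carbonyl oxygen that joins the other methylene end; of the bonds that form or break, C9-C1, which forms, has come furthest at the transition state, 51% of its change in bond order, and C6-O3, which forms, least, 34%.

The reacting atoms form a ring of six atoms at the endo transition state, and both molecules have to bend into it: to reach its shape at the transition state partner A needs 26.2 kcal/mol of electronic energy and partner B 17.6 kcal/mol at B3LYP-D3(BJ)/def2-SVP in the gas phase: the larger part of the distortion is partner A's. Set against that cost, the calculation finds an electronic interaction energy of -20.1 kcal/mol between the two distorted partners at the transition state at B3LYP-D3(BJ)/def2-SVP in the gas phase.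

Added up over the changing bonds that end at one atom, the Wiberg orders at the reactant end of the path, at the transition state and at the product end come to: C1 (C9-C1 and C1-O3): 1.92, 1.93, 1.93, the same within 0.10 at all three; C6 (C6-O3 and C5-C6): 1.85, 1.81, 1.98, at the transition state neither lowest nor highest by as much as 0.10.

For the addition of the aldehyde carbonyl group across the diene, the computed result is a 29.2 kcal/mol barrier in electronic energy above the separated molecules at ωB97M-V/def2-TZVP//B3LYP-D3(BJ)/def2-SVP in the gas phase.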